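The ring of reacting atoms, six in all and a boat at the saddle point, belongs to the step `C[C@:7](c1ccccn1)([CH2:9][CH:5]=[CH2:6])[CH:8]=[CH2:2]>>C/[C:7](c1ccccn1)=[CH:8]\[CH2:2][CH2:6][CH:5]=[CH2:9]`. In the reactant, C7 is a quaternary carbon with four different groups: a methyl group, a ring bearing one nitrogen atom and joined through the carbon next to that nitrogen, a vinyl arm made of C8 and C2, and an allyl arm made of C9, C5 and C6. Traced through C7, the two arms give an open chain of six carbons, C2, C8, C7, C9, C5 and C6, with a double bond at each end and the single bond C9-C7 in the middle. The two end carbons, C2 and C6, are methylene ends of those double bonds, and they stand apart in the reactant. In the product they are bonded to each other, so C6-C2 forms, and the chain is severed at its middle, where C9-C7 breaks. The double bonds shift with them: C8-C2 drops to a single bond and C6-C5 drops to a single bond, while C7-C8 rises to a double bond and C5-C9 rises to a double bond. Two double bonds stand on each side of the arrow; one carbon-carbon single bond is lost, one is made, and no atom enters or leaves. The methyl group and the nitrogen-bearing ring stay on C7, which now carries three groups, so the stereocentre of the reactant is gone. In the product the nitrogen-bearing ring stands directly on the double bond C7-C8, with the methyl group and C2 on the same side of it. C2 and C6 are now adjacent methylene groups, and C9 is the methylene end of a terminal double bond. How high is the barrier to this reorganisation?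

Each number in a solvent rests on single points at the gas-phase geometries, in electronic energy at B3LYP-D3(BJ)/def2-SVP, and is set against the gas phase; the barrier is counted from the minimum at the reactant end of the path; up to 0.5 kcal/mol counts as about the same. The calculation finds a barrier of 35.6 kcal/mol in the gas phase for this step. With the conductor-like model, acetonitrile lowers the barrier by 0.9 kcal/mol; toluene lowers it by 0.5 kcal/mol: the second counts as about the same as in the gas phase. With SMD, acetonitrile lowers the barrier by 1.3 kcal/mol; toluene lowers it by 0.6 kcal/mol. Which of the two continuum models is used, the conductor-like one or SMD, moves the barrier by no more than 0.5 kcal/mol for either solvent. Charges are IAO charges. The labelled atoms are the six carbons C2, C8, C7, C9, C5 and C6 of the chain as drawn, at which C6-C2 forms, C9-C7 breaks, C8-C2 and C6-C5 drop to single bonds, and C7-C8 and C5-C9 rise to double bonds. The labelled atoms bear about as much charge, whatever its sign, at the transition state as at the reactant end of the path. Of every 100 steps computed alike whose labelled atoms bear about as much charge, signs aside, at the transition state, acetonitrile in the conductor-like model lowers the barrier in 48, leaves it about the same in 35 and raises it in 17: this step is one of the 48 with the lower barrier; in SMD acetonitrile lowers this step's barrier. With the geometries unchanged, a better level, ωB97M-V/def2-TZVP, gives this step a gas-phase barrier of 45.6 kcal/mol.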